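The bonds that have to be made and broken are read off the reaction as drawn: `[cH:8]1[cH:1][n:5][n:10][cH:3][n:7]1.CCC[CH:11]=[CH2:6]>>CCC[C@@H:11]1[C@@H:3]2[N:10]=[N:5][C@@H:1]([CH:8]=[N:7]2)[CH2:6]1`. As drawn, from left to right, this step is a Diels-Alder reaction of an azine with an alkene or allene. The azine `[cH:8]1[cH:1][n:5][n:10][cH:3][n:7]1` is a triazine, a six-membered ring of three nitrogen and three carbon atoms. The alkene `[CH2:6]=[CH:11]CCC` is pentene, with its double bond at the chain end. The product `CCC[C@H:11]1[CH2:6][C@@H:1]2[CH:8]=[N:7][C@H:3]1[N:10]=[N:5]2` is one bicyclic molecule in which two bridgehead carbons are joined by three bridges of two atoms each. Two bonds form: C1-C6 and C3-C11. C1 and C3 are carbons of the azine that stand opposite each other across its ring, each carrying one hydrogen, and they become the bridgeheads. C6 is the methylene end of the alkene and C11 its inner carbon, which carries the propyl group; the drawing joins the methylene end to C1 and the propyl-bearing carbon to C3. C6-C11 drops to a single bond, and this pair of atoms makes up one bridge. In the azine ring, C1-N5, N10-C3, C8-C1 and C3-N7 each drop to a single bond. N5-N10 rises to a double bond and makes up a second bridge; C8-N7 rises to a double bond and makes up the third. No pair of bonded atoms comes apart in the drawing. C1, C3 and C11 are stereocentres in the product as drawn. A reaction energy here is the product side's energy less the reactant side's, taken between the separate, relaxed molecules of the two sides; the class is one in which two molecules become one; a single level serves throughout, B3LYP-D3(BJ)/def2-SVP in the gas phase, for geometries and harmonic frequencies too; free energies are for ideal gases at 298.15 K, each species at 1 atm. This step has an electronic reaction energy of -16.4 kcal/mol; in free energy it stands at 1.8 kcal/mol: a correction of +18.2 kcal/mol. The entropy term alone comes to +15.0 kcal/mol: the product is one molecule where two moved and turned freely, and that motion is now vibration; the remaining +3.2 kcal/mol of the correction comes from zero-point energy and thermal enthalpy. For the 22,021 computed steps of whatever class in which two molecules become one, the largest with 28 non-hydrogen atoms, the median correction is +18.1 kcal/mol, four in five from +16.1 kcal/mol to +19.7 kcal/mol; where no class is known, add 18.1 kcal/mol to the electronic reaction energy and keep a margin of 2.0 kcal/mol. That count is mostly of cycloadditions, though, and a whole class of any kind can lie outside its margin, often at about 15 kcal/mol. In this class by itself 586 steps are counted: a median correction of +18.7 kcal/mol, with four in five from +17.4 kcal/mol to +20.2 kcal/mol; the step told here stands inside that range. The class's rule gives a further step's reaction energy in free energy as its electronic reaction energy plus 18.7 kcal/mol, give or take 1.5 kcal/mol, as far as that range reaches from the median; it is the correction's spread that the margin measures: how accurate the reaction energy is at this level is another matter. For this step the coarser estimate is 1.7 kcal/mol, the computed value 1.8 kcal/mol: 0.1 kcal/mol away, inside the coarser rule's margin of 2.0 kcal/mol. With the class known, -16.4 kcal/mol plus 18.7 kcal/mol comes to 2.3 kcal/mol, which leaves 0.5 kcal/mol to the computed 1.8 kcal/mol, inside the class's margin of 1.5 kcal/mol; the nearer estimate is the coarser one. With the geometries unchanged, a better level, ωB97M-V/def2-TZVP, gives this step an electronic reaction energy of -20.0 kcal/mol. In free energy that makes -1.8 kcal/mol, too near zero to call uphill or downhill.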